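The problem as it is set. Take the reaction `C/[CH:1]=[CH:2]\N.C[C:9](=O)[NH2:4]>>C[C:9](=O)[CH:2](N)[CH:1](C)[NH2:4]`. How high is the barrier, and what is the reaction energy? The convention: unless something else is named, an energy here is an electronic energy at B3LYP-D3/TZVP in the gas phase, and a barrier is counted from the separate reactants, each as the data set optimised it on its own. The energies are the RGD1 data set's own, at B3LYP-D3/TZVP; the set assigned the saddle point to this reaction with a trained classifier and reports no path followed from it at a DFT level; bond orders and charges are ours, at B3LYP-D3(BJ)/def2-SVP on the data set's geometries.

I read the structures. One reactant is `C/[CH:1]=[CH:2]\N`, an alkene whose C2 carries an amino group and whose C1 carries a methyl group. The other is `C[C:9]([NH2:4])=O`, where C9 holds a methyl group, the carbonyl oxygen and N4. The product is one molecule, `CC(=O)C(N)C(C)N`.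

Which bonds change? C9-C2 forms. N4-C1 forms. C9-N4 breaks. C2-C1 drops to a single bond. So the acetyl group is bonded to C2 in the product and the amino group N4 to C1. I commit to that.

What kind of transition state? The four reacting atoms C9, N4, C1 and C2 make a ring of four atoms. Everything happens within that ring.

How high should the barrier be? The forecaster reasoned that a four-centre arrangement forces poor orbital overlap and awkward angles at every corner. It reasoned that the amino group on C2 polarises the alkene against the bonding asked of C2. The forecaster thought that the amide carbon-nitrogen bond would cost extra to break, and that the acyl carbon would be only a weak electrophile. It expected the balance of the reaction to give no relief to the barrier.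

For this case the calculation gives a 55.3 kcal/mol barrier in electronic energy at B3LYP-D3/TZVP in the gas phase (above the separate reactants, each as the data set optimised it on its own). On the height: the blind forecast of 48.0 kcal/mol for the barrier in electronic energy at B3LYP-D3/TZVP in the gas phase (above the separate reactants, each as the data set optimised it on its own) came out 7.3 kcal/mol too low.

Next, the balance between the two sides. The calculation gives a reaction energy of 0.2 kcal/mol in electronic energy at B3LYP-D3/TZVP in the gas phase (between the molecules of the two sides, each as the data set optimised it on its own). For the way back it gives a 55.1 kcal/mol reverse barrier in electronic energy at B3LYP-D3/TZVP in the gas phase (above the product as the data set optimised it on its own).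

Now the geometry of the ring. The forecaster expected the forming bonds of a four-centre saddle point to be long. It expected the breaking bond to be only moderately stretched from its amide value, with N4 leaning toward C1.

The saddle point shows 1.88 Å for C9-C2 and 2.04 Å for N4-C1 and 1.55 Å for C9-N4 at the transition state. On the new carbon-carbon bond: the forecast of 2.05 Å for C9-C2 came out 0.17 Å too long. On the amide bond: the forecast of 1.75 Å for C9-N4 came out 0.20 Å too long.

How far has each bond come? I need a definition here: by bond order is meant the Wiberg bond order in the IAO basis, by charge the IAO charge, at B3LYP-D3(BJ)/def2-SVP on the data set's geometries. The calculation gives C9-C2 with a bond order of 0.51 at the transition state, N4-C1 with a bond order of 0.40 and C9-N4 with a bond order of 0.83. The alkene bond appears as C2-C1 with a bond order of 1.23. As shares of the change: C9-C2 has made 54% of its change in bond order, and N4-C1 has made 39% of its change in bond order. For the breaking bond, C9-N4 has made 32% of its change in bond order. Comparing the two new bonds: C9-C2 is further along than N4-C1 at the transition state. Against the amide bond: C9-C2 is further along than C9-N4 at the transition state. Over all three, on average the three forming and breaking bonds stand at 42% of their change in bond order at the transition state, and the transition state is central.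

What do the corners carry? The amide side of the ring has a charge of 0.40 e on C9 at the transition state and a charge of -0.48 e on N4. The alkene side has a charge of 0.06 e on C1 and a charge of -0.12 e on C2.

I have what was asked.

Answer: a barrier of 55.3 kcal/mol in electronic energy at B3LYP-D3/TZVP in the gas phase (above the separate reactants, each as the data set optimised it on its own); a reaction energy of 0.2 kcal/mol in electronic energy at B3LYP-D3/TZVP in the gas phase (between the molecules of the two sides, each as the data set optimised it on its own).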